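`C[C:3]#[N+:2][CH2-:6].C=[C:8]=[CH2:1]>>C=[C:8]1[C:3](C)=[N:2][CH2:6][CH2:1]1` is the methyl member, `c1ccc([C:3]#[N+:2][CH2-:6])cc1.C=[C:8]=[CH2:1]>>C=[C:8]1[C:3](c2ccccc2)=[N:2][CH2:6][CH2:1]1` the phenyl member. Taken from left to right as drawn, each of the two reactions is a 1,3-dipolar cycloaddition of a nitrile ylide to an alkene.

One group differs between the two structures: a methyl group on C3 in the methyl member, a phenyl group on C3 in the phenyl member. Note to self: the left-hand side is two molecules each time. One is the nitrile ylide, a chain of C3, N2 and C6 with a triple bond from C3 to N2, a formal plus on N2 and a formal minus on C6, the methylene end. The other is allene, with C8 as its central carbon and C1 as a terminal one. The right-hand side is one neutral molecule: a five-membered ring of C3, N2, C6, C1 and C8, with an exocyclic methylene on C8. Two bonds form, C3-C8 and C6-C1, and they close the ring. No bond breaks outright. C8-C1 drops to a single bond, and the carbon-nitrogen triple bond is a double bond on the right. The changed group stands directly on C3, an atom whose bonds change, on both sides: on the left on the triple-bonded carbon, on the right on the ring carbon that carries the new bond to C8 and the double bond to N2.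

Only the kind of energy changes; level and medium stay B3LYP-D3(BJ)/def2-SVP and the gas phase; reaction energies are ranked with their signs, the more negative being the lower, and not ranked at 1.0 kcal/mol or less apart; either member's reaction energy is a difference between the separate, relaxed molecules of the two sides: right-hand side less left-hand side; the four numbers rest on the structures optimised at B3LYP-D3(BJ)/def2-SVP, on which the harmonic frequencies are computed at the same level; in the zero-point-corrected energy each molecule's electronic energy is raised by the zero-point energy of its harmonic vibrations.

For the reaction energy in electronic energy the calculation returns -85.8 kcal/mol for the methyl member and -83.5 kcal/mol for the phenyl member: the methyl member is lower in reaction energy by 2.3 kcal/mol.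

The reaction energies in the zero-point-corrected energy are -78.9 kcal/mol (the methyl member) and -76.6 kcal/mol (the phenyl member): the methyl member is lower in reaction energy by 2.3 kcal/mol.

Subtracting the methyl member's reaction energy from the phenyl member's gives the energy of a formal exchange: the phenyl member's reaction forwards, the methyl member's backwards.

As the kind of energy changes, the methyl member's reaction energy shifts by +6.9 kcal/mol, the phenyl member's by +6.9 kcal/mol; the difference is +2.3 kcal/mol both times: unchanged to the tenth.

For 328 counted pairs from 315 reactions of the class, signs aside, the median is 6.1 kcal/mol for a reaction energy's shift and 0.2 kcal/mol for a difference's change, and 0.4 kcal/mol bounds the change in eight pairs out of ten; 225 pairs can be ranked in electronic energy, and in the zero-point-corrected energy the ranking is unchanged in 219, reversed in none and lost, as too close, in 6; this pair was itself counted for the class.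

Given a further pair from this class, take the difference as it stands in electronic energy and use that value in the zero-point-corrected energy: eight pairs out of ten stay within 0.4 kcal/mol; in 219 of the 225 ranked pairs the lower member stays the same; one reaction energy alone shifts by 6.1 kcal/mol in the median, at least double the 0.2 kcal/mol of a difference; whether the harmonic treatment is right in itself, these counts do not say.

In this pair the difference is the same to the tenth at both settings, within the rule's 0.4 kcal/mol; the methyl member stays the lower member, in electronic energy and in the zero-point-corrected energy.

How often such an estimate holds was counted on some computed cases of the class; for further cases it may hold less often.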